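`C[CH:8]1[CH2:2][NH:3][NH:9][C:1]1(C)C`

Two ring bonds have to go here: C1-C8 breaks and C2-N3 breaks. Nothing new is made between the fragments. The starting material `C[CH:8]1[CH2:2][NH:3][NH:9][C:1]1(C)C` is a saturated five-membered ring holding two neighbouring nitrogen atoms, N3 and N9, each with its own hydrogen. C1 carries two methyl groups, C8 carries one, and C2 is a plain methylene. Cutting those two bonds splits the ring into a three-atom piece and a two-atom piece. The three-atom piece is `[H]/[N:3]=[NH+:9]/[C-:1](C)C`, drawn with a positive formal charge on N9 and a negative one on C1, and in it N3-N9 rises to a double bond. The two-atom piece is `C[CH:8]=[CH2:2]`, in which C8-C2 rises to a double bond.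

For someone who wants to know what this fragmentation costs, the questions are plain. How high is the saddle point above the ring? How far does that number depend on the level at which the energy is evaluated? The saddle point and the minima on both sides of it were optimised at B3LYP-D3(BJ)/def2-SVP, and every other level is a single point on those structures.

A word on conventions comes next: unless something else is named, an energy here is an electronic energy at B3LYP-D3(BJ)/def2-SVP in the gas phase, and a barrier is counted from the minimum at the reactant end of the path.

For the splitting of the ring, the geometry's own level gives a barrier in electronic energy above the minimum at the reactant end of the path at B3LYP-D3(BJ)/def2-SVP in the gas phase that comes to 49.1 kcal/mol. Leaving out the dispersion term, one finds a barrier in electronic energy above the minimum at the reactant end of the path at B3LYP/def2-SVP//B3LYP-D3(BJ)/def2-SVP in the gas phase that comes to 49.8 kcal/mol. Next in the row of levels stands a barrier in electronic energy above the minimum at the reactant end of the path at M06-2X/def2-TZVP//B3LYP-D3(BJ)/def2-SVP in the gas phase that comes to 56.8 kcal/mol. The remaining level returns a barrier in electronic energy above the minimum at the reactant end of the path at ωB97M-V/def2-TZVP//B3LYP-D3(BJ)/def2-SVP in the gas phase that comes to 59.1 kcal/mol.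

What about the energy of the two fragments against the ring? At the geometry's own level the calculation finds a reaction energy in electronic energy between the minima at the two ends of the path at B3LYP-D3(BJ)/def2-SVP in the gas phase that comes to 38.1 kcal/mol. With the dispersion term removed there is a reaction energy in electronic energy between the minima at the two ends of the path at B3LYP/def2-SVP//B3LYP-D3(BJ)/def2-SVP in the gas phase that comes to 35.6 kcal/mol. Then comes a reaction energy in electronic energy between the minima at the two ends of the path at M06-2X/def2-TZVP//B3LYP-D3(BJ)/def2-SVP in the gas phase that comes to 42.5 kcal/mol. The list closes with a reaction energy in electronic energy between the minima at the two ends of the path at ωB97M-V/def2-TZVP//B3LYP-D3(BJ)/def2-SVP in the gas phase that comes to 45.1 kcal/mol.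

Now the shifts of the barrier against the level of the geometry, taken in the same order. As for dispersion, at B3LYP-D3(BJ)/def2-SVP, in electronic energy, the D3(BJ) dispersion term moves the barrier, counted from the minimum at the reactant end of the path, by 0.8 kcal/mol, which counts as about the same. For the next level, in electronic energy in the gas phase, the change from B3LYP-D3(BJ)/def2-SVP to M06-2X/def2-TZVP//B3LYP-D3(BJ)/def2-SVP raises the barrier, counted from the minimum at the reactant end of the path, by 7.7 kcal/mol. Finally, in electronic energy in the gas phase, the change from B3LYP-D3(BJ)/def2-SVP to ωB97M-V/def2-TZVP//B3LYP-D3(BJ)/def2-SVP raises the barrier, counted from the minimum at the reactant end of the path, by 10.0 kcal/mol.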